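In the step `C[C:4](=[CH:10][CH-:6][N+:9](C1CC1)=[CH2:2])[CH3:7]>>C[C:4](/[CH:10]=[CH:6]\[N:9](C1CC1)[CH3:2])=[CH2:7]`, which bonds change, and how does its barrier stand between two kinds of calculation?

H7-C2 has to form and H7-C7 has to break. The step drawn here, read from left to right, is a [1,6] shift of hydrogen from a methyl group, cis to the dipole on the far carbon of the vinyl group, to the methylene end of a vinyl azomethine ylide, giving an N-methyl-1-aminodiene. The reactant is overall neutral and carries two formal charges: the plus charge stands on N9 and the minus charge on C6. N9 bears a cyclopropyl ring and is double-bonded to the methylene carbon C2, which holds two hydrogens. C6 holds one hydrogen and links N9 to C10. C10 is double-bonded to C4, and C4 carries two methyl groups, one of which is built on C7, the carbon that holds H7. H7 passes from C7 to C2. C4-C10 drops to a single bond, C7-C4 rises to a double bond, C10-C6 rises to a double bond, and N9-C2 drops to a single bond. In the product both formal charges are gone: C2 is a methyl group on N9, C7 is a terminal methylene on C4, and C4 and N9 stand cis across C10-C6.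

Barriers from the reactant at its lowest located minimum, in electronic energy, in the gas phase, on geometries optimised at B3LYP-D3(BJ)/def2-SVP. Between B3LYP-D3(BJ)/def2-SVP and ωB97M-V/def2-TZVP this step's barrier moves by +0.9 kcal/mol: from 5.0 kcal/mol to 5.9 kcal/mol. In its class 127 steps are computed alike, median move +2.3 kcal/mol; eight of ten of those steps lie between +1.2 kcal/mol and +3.3 kcal/mol: this step lies under the lower end of that span. On a next step computed alike the B3LYP-D3(BJ)/def2-SVP barrier and the class's median together estimate the barrier that ωB97M-V/def2-TZVP would give, allowance 1.1 kcal/mol: for eight of ten or more of the counted steps the allowance was enough. This step itself: 5.0 kcal/mol at B3LYP-D3(BJ)/def2-SVP against 5.9 kcal/mol at ωB97M-V/def2-TZVP, 0.9 kcal/mol apart; with the median added 7.3 kcal/mol, 1.4 kcal/mol apart: outside the allowance; here the barrier at B3LYP-D3(BJ)/def2-SVP taken as it is lies nearer than the sum. This step is itself among the 127 steps counted.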